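What does "the barrier" of this step mean, if one saddle point can be quoted as several numbers?

Let us begin with the bonds, in the step as drawn: `C1COC(/[CH:4]=[CH:7]\[CH2:5][SiH3:3])O1>>C1COC([C@@H:4]([SiH3:3])[CH:7]=[CH2:5])O1`. Si3-C5 breaks and Si3-C4 forms. Read the labels along the chain: in the reactant, C4 is double-bonded to C7, C7 is joined to C5, and C5 carries the silyl group. C7-C4 drops to a single bond and C5-C7 rises to a double bond. The silyl group stands on C5 in `[SiH3:3][CH2:5]/[CH:7]=[CH:4]\C1OCCO1` and on C4 in `C=C[C@H]([SiH3])C1OCCO1`. The five-membered ring with its two oxygen atoms is drawn alike on both sides.

As drawn, from left to right, this step is a 1,3-silyl shift of an allylsilane.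

Four questions are open. How high does the saddle point between these two structures lie? From which point is that height counted? What becomes of the number when the same structures are treated by another method? And where does the step end up?

Take them one at a time. A barrier is a difference between two energies, the saddle point and a chosen zero, and that choice has to be named. Here, barriers are counted from the reactant at its lowest located minimum; unless something else is named they are given in electronic energy, in the gas phase, at ωB97M-V/def2-TZVP//B3LYP-D3(BJ)/def2-SVP. On that count, the step has a 47.8 kcal/mol barrier in electronic energy above the reactant at its lowest located minimum at ωB97M-V/def2-TZVP//B3LYP-D3(BJ)/def2-SVP in the gas phase.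

The minimum at the reactant end of the path is a starting point of its own. Counted from it, the step has a 47.7 kcal/mol barrier in electronic energy above the minimum at the reactant end of the path at ωB97M-V/def2-TZVP//B3LYP-D3(BJ)/def2-SVP in the gas phase.

Next, keep the structures and change the method. In the calculation, keeping the structures of the saddle point and of the minima on both sides as B3LYP-D3(BJ)/def2-SVP gave them, the barrier in electronic energy above the reactant at its lowest located minimum in the gas phase is 51.3 kcal/mol at B3LYP-D3(BJ)/def2-SVP, 50.1 kcal/mol at B3LYP-D3(BJ)/def2-TZVP, 52.9 kcal/mol at ωB97X-D/def2-SVP and 47.8 kcal/mol at ωB97M-V/def2-TZVP. Two of these methods can also be set against the one that supplied the geometries. Going from B3LYP-D3(BJ)/def2-SVP to B3LYP-D3(BJ)/def2-TZVP//B3LYP-D3(BJ)/def2-SVP, in electronic energy in the gas phase, lowers the barrier, counted from the reactant at its lowest located minimum, by 1.2 kcal/mol. Likewise, going from B3LYP-D3(BJ)/def2-SVP to ωB97X-D/def2-SVP//B3LYP-D3(BJ)/def2-SVP, in electronic energy in the gas phase, raises the barrier, counted from the reactant at its lowest located minimum, by 1.6 kcal/mol.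

That leaves the end of the path, with the silyl group on C4. The step has a reaction energy in electronic energy between the minima at the two ends of the path at B3LYP-D3(BJ)/def2-SVP in the gas phase that comes to -0.7 kcal/mol. It also has a reaction energy in electronic energy between the minima at the two ends of the path at ωB97M-V/def2-TZVP//B3LYP-D3(BJ)/def2-SVP in the gas phase that comes to -1.0 kcal/mol.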